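Look at the two drawn molecules before any energy. The nitrone `C/[N+:7]([O-:8])=[CH:5]/c1ccc(Cl)cc1` has a methyl group on N7, the oxygen O8 on that same nitrogen, and a para-chlorophenyl ring on C5, which also keeps one hydrogen. N7 carries the formal plus charge and O8 the formal minus charge. The alkyne `c1coc([C:2]#[CH:9])n1` has its two reacting carbons side by side: C2 bears the oxazole ring, joined through the ring carbon between oxygen and nitrogen, and C9 is the terminal carbon with its hydrogen.

So the reacting ends are fixed: C5 and O8 on one partner, C2 and C9 on the other. Each end of the nitrone has to find one alkyne carbon, and that can be done in two ways. One way is `C/[N+:7]([O-:8])=[CH:5]/c1ccc(Cl)cc1.c1coc([C:2]#[CH:9])n1>>C[N:7]1[O:8][CH:9]=[C:2](c2ncco2)[C@H:5]1c1ccc(Cl)cc1`: C5-C2 forms and O8-C9 forms, which puts the oxazole ring on the carbon bonded to C5. Call this the substituted carbon at carbon path. The other way is `C/[N+:7]([O-:8])=[CH:5]/c1ccc(Cl)cc1.c1coc([C:2]#[CH:9])n1>>C[N:7]1[O:8][C:2](c2ncco2)=[CH:9][C@H:5]1c1ccc(Cl)cc1`: C5-C9 forms and O8-C2 forms, which puts the oxazole ring on the carbon bonded to the ring oxygen. Call this the substituted carbon at oxygen path. Both drawn products have a five-membered ring. C5-N7 drops to a single bond on both paths, and the alkyne triple bond ends up as the ring double bond.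

The forecaster mistakenly reasoned that the filled orbital of the nitrone would have its larger coefficient on C5, though in a nitrone that larger coefficient is on the oxygen. It reasoned that the oxazolyl ring would put the larger coefficient of the empty alkyne orbital on C9. On the mistaken premise about the nitrone, pairing those two ends should join C5 to C9. The forecaster argued that keeping the aryl-bearing C5 away from the oxazolyl-bearing C2 would point the same way. The forecaster expected that the substituted carbon at oxygen path would have the lower barrier. The forecaster judged that the oxazolyl ring would polarize the triple bond weakly, and that the split should be clear and not very wide.

Unless something else is named, an energy here is an electronic energy at ωB97M-V/def2-TZVP on geometries from B3LYP-D3(BJ)/def2-SVP in the gas phase and a barrier is counted from the separated molecules. On the direction of the split, the blind forecast that the substituted carbon at oxygen path would have the lower barrier does not hold: the barrier in electronic energy above the separated molecules at ωB97M-V/def2-TZVP//B3LYP-D3(BJ)/def2-SVP in the gas phase on the substituted carbon at carbon path, 9.1 kcal/mol, is lower than that on the substituted carbon at oxygen path, 13.9 kcal/mol. The blind forecast of 2.5 kcal/mol for the gap by which the substituted carbon at oxygen path would lie below the other, both barriers taken in electronic energy above the separated molecules at ωB97M-V/def2-TZVP//B3LYP-D3(BJ)/def2-SVP in the gas phase, came out 7.3 kcal/mol too large.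

Now the way up to each transition state. On both paths the reacting atoms form a ring of five atoms there. The bond orders are of Wiberg's kind, in the IAO basis, at B3LYP-D3(BJ)/def2-SVP. Take the path with C5 on C2. C5-C2 has made 29% of its change in bond order at the transition state of the substituted carbon at carbon path, and O8-C9 has made 34% of its change in bond order. O8-C9 and C5-C2 are about equally far along at the transition state of the substituted carbon at carbon path. Now the path with C5 on C9. C5-C9 has made 40% of its change in bond order at the transition state of the substituted carbon at oxygen path, and O8-C2 has made 27% of its change in bond order.

Back to the barriers: the substituted carbon at carbon path is favoured over the substituted carbon at oxygen path, of the paths computed, and the barrier in electronic energy above the separated molecules at ωB97M-V/def2-TZVP//B3LYP-D3(BJ)/def2-SVP in the gas phase of the substituted carbon at carbon path lies 4.8 kcal/mol below that of the substituted carbon at oxygen path.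

What sets the two transition states apart? Begin with overall progress of the bond making: the mean share of their change in bond order that the two forming bonds have made at the transition state of the substituted carbon at oxygen path, 33%, and that at the transition state of the substituted carbon at carbon path, 32%, are about the same. Where do they sit along their paths? The transition state is early in both paths. How even is the bond making on each path? The synchronicity at the transition state of the substituted carbon at oxygen path, 0.80, is smaller than that at the transition state of the substituted carbon at carbon path, 0.93.

Now the two products. The reaction energy in electronic energy between the separate, relaxed molecules of the two sides at ωB97M-V/def2-TZVP//B3LYP-D3(BJ)/def2-SVP in the gas phase on the substituted carbon at carbon path, -53.5 kcal/mol, is lower than that on the substituted carbon at oxygen path, -48.3 kcal/mol. One check on the barriers remains: the barrier in electronic energy above the separated molecules at B3LYP-D3(BJ)/def2-SVP in the gas phase on the substituted carbon at carbon path, 4.8 kcal/mol, is lower than that on the substituted carbon at oxygen path, 9.7 kcal/mol.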